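In `CS[c:2]1[cH:8][cH:9][cH:4]o1`, a furan, a methylthio group sits on C2 and a hydrogen on C4, the two ring carbons that gain a bond. The partner is the aldehyde `[O:7]=[CH:1]C1OCCO1` or the aldehyde `[O:7]=[CH:1]C(F)F`, each with its carbonyl carbon C1 and oxygen O7. For the 1,3-dioxolan-2-yl member the reaction is drawn as `CS[c:2]1o[cH:4][cH:9][cH:8]1.C1COC([CH:1]=[O:7])O1>>CS[C@@:2]12O[C@@H:4]([CH:9]=[CH:8]1)[C@@H:1](C1OCCO1)[O:7]2`: C4-C1 forms and C2-O7 forms. C9-C8 rises to a double bond, C4-C9 drops to a single bond, C8-C2 drops to a single bond and C1-O7 drops to a single bond.

What differs between the two reactions? The one change is the group on C1: 1,3-dioxolan-2-yl in one member, difluoromethyl in the other. It stands directly on an atom that gains a bond.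

What should that change do? The forecaster reasoned that the methylthio group would push electrons into the furan, and that the readiness of the aldehyde to accept them would govern the barrier. It expected the two fluorines to deplete the carbonyl strongly by induction. The forecaster thought the oxygens of the 1,3-dioxolan-2-yl group would pull less and, mistakenly, that they would partly donate back, though a saturated carbon keeps their lone pairs out of conjugation with the carbonyl. It expected the acetal ring to add a cost of its own through its size. The forecaster expected the difluoromethyl member to have the lower barrier, and it guessed a size for the gap.

Unless the sentence names something else, read every energy as electronic energy at ωB97M-V/def2-TZVP on geometries from B3LYP-D3(BJ)/def2-SVP in the gas phase and every barrier as measured from the separated molecules. On the direction: the blind forecast that the difluoromethyl member would have the lower barrier holds: the barrier in electronic energy above the separated molecules at ωB97M-V/def2-TZVP//B3LYP-D3(BJ)/def2-SVP in the gas phase for the difluoromethyl member, 12.8 kcal/mol, is lower than that for the 1,3-dioxolan-2-yl member, 13.9 kcal/mol. The blind forecast of 2.5 kcal/mol for the gap by which the difluoromethyl member would lie below the other, both barriers taken in electronic energy above the separated molecules at ωB97M-V/def2-TZVP//B3LYP-D3(BJ)/def2-SVP in the gas phase, came out 1.4 kcal/mol too large, which counts as a hit.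

What separates the two barriers? In the calculation, the barrier in electronic energy above the separated molecules at ωB97M-V/def2-TZVP//B3LYP-D3(BJ)/def2-SVP in the gas phase of the 1,3-dioxolan-2-yl member lies 1.1 kcal/mol above that of the difluoromethyl member.

How far has each forming bond come at the transition state? The changed group stands on C1, and C1 is one end of C4-C1. C2-O7 starts at the oxygen of the same carbonyl. By bond order is meant the Wiberg bond order in the IAO basis, at B3LYP-D3(BJ)/def2-SVP. The two members are about the same in the mean share of their change in bond order that the two forming bonds have made, the share of its change in bond order that C4-C1 has made, the share of its change in bond order that C2-O7 has made and the synchronicity, all at the transition state. At the transition state of the difluoromethyl member, C2-O7 is less advanced than C4-C1, and at the transition state of the 1,3-dioxolan-2-yl member, C2-O7 is less advanced than C4-C1.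

Where on the path does the saddle point stand? The transition state is central in both members.

Where does the step end? The reaction energy in electronic energy between the separate, relaxed molecules of the two sides at ωB97M-V/def2-TZVP//B3LYP-D3(BJ)/def2-SVP in the gas phase for the 1,3-dioxolan-2-yl member, -3.4 kcal/mol, is higher than that for the difluoromethyl member, -5.3 kcal/mol.

How far does the gap hang on the level? The barrier in electronic energy above the separated molecules at B3LYP-D3(BJ)/def2-SVP in the gas phase for the difluoromethyl member, 9.7 kcal/mol, and that for the 1,3-dioxolan-2-yl member, 9.9 kcal/mol, are about the same.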